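Start from the cation `Fc1c(F)c(F)c(/[C:7]([CH3:2])=[N:8]\[OH2+:1])c(F)c1F`. C7 is the carbon of a carbon-nitrogen double bond. It carries the methyl carbon C2 on one side and a pentafluorophenyl ring on the other. N8 carries O1, and O1 is drawn as a protonated hydroxyl group, a water molecule already in place with the positive charge on it. The double-bond marks of the drawing put C2 and O1 on opposite sides of C7-N8.

What has to happen to reach the products? They are `Fc1c(F)c(F)c([C:7]#[N+:8][CH3:2])c(F)c1F` and `[OH2:1]`. O1 departs as neutral water, so N8-O1 breaks. The methyl group ends on nitrogen: C2-C7 breaks, and C2-N8 forms. C7 keeps the fluorinated ring and is now drawn with a triple bond to N8, which bears the positive charge. The whole step is `Fc1c(F)c(F)c(/[C:7]([CH3:2])=[N:8]\[OH2+:1])c(F)c1F>>Fc1c(F)c(F)c([C:7]#[N+:8][CH3:2])c(F)c1F.[OH2:1]`.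

At which level were the structures found? The saddle point and the minima on both sides were optimised at B3LYP-D3(BJ)/def2-SVP in the gas phase. Every other level named below is a single point on those same structures.

How high is the barrier of this methyl shift, and how does the number differ between the levels? First the convention: what follows is electronic energy at B3LYP-D3(BJ)/def2-SVP in the gas phase wherever nothing else is named, with each barrier counted from the reactant at its lowest located minimum.

What does leaving out the dispersion term do, with the basis set kept? Here, in electronic energy in the gas phase, the change from B3LYP-D3(BJ)/def2-SVP to B3LYP/def2-SVP//B3LYP-D3(BJ)/def2-SVP lowers the barrier, counted from the reactant at its lowest located minimum, by 1.1 kcal/mol.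

What about the two levels that carry the other basis set? For the first of them, in electronic energy in the gas phase, the change from B3LYP-D3(BJ)/def2-SVP to M06-2X/def2-TZVP//B3LYP-D3(BJ)/def2-SVP lowers the barrier, counted from the reactant at its lowest located minimum, by 8.5 kcal/mol.

For the second, in electronic energy in the gas phase, the change from B3LYP-D3(BJ)/def2-SVP to PBE0-D3(BJ)/def2-TZVP//B3LYP-D3(BJ)/def2-SVP lowers the barrier, counted from the reactant at its lowest located minimum, by 4.0 kcal/mol.

Which barriers stand behind these shifts? At the geometry's own level the methyl shift has a 16.8 kcal/mol barrier in electronic energy above the reactant at its lowest located minimum at B3LYP-D3(BJ)/def2-SVP in the gas phase. Next in the same order comes a 15.7 kcal/mol barrier in electronic energy above the reactant at its lowest located minimum at B3LYP/def2-SVP//B3LYP-D3(BJ)/def2-SVP in the gas phase. The third level yields an 8.3 kcal/mol barrier in electronic energy above the reactant at its lowest located minimum at M06-2X/def2-TZVP//B3LYP-D3(BJ)/def2-SVP in the gas phase. The fourth yields a 12.8 kcal/mol barrier in electronic energy above the reactant at its lowest located minimum at PBE0-D3(BJ)/def2-TZVP//B3LYP-D3(BJ)/def2-SVP in the gas phase.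

Where do the separated nitrilium cation and water lie relative to the starting cation? The optimisation level puts them at a -26.8 kcal/mol reaction energy in electronic energy between the separate, relaxed molecules of the two sides at B3LYP-D3(BJ)/def2-SVP in the gas phase. With the dispersion term left out the calculation has a -31.5 kcal/mol reaction energy in electronic energy between the separate, relaxed molecules of the two sides at B3LYP/def2-SVP//B3LYP-D3(BJ)/def2-SVP in the gas phase. The third level returns a -35.0 kcal/mol reaction energy in electronic energy between the separate, relaxed molecules of the two sides at M06-2X/def2-TZVP//B3LYP-D3(BJ)/def2-SVP in the gas phase. For the fourth level the result is a -31.5 kcal/mol reaction energy in electronic energy between the separate, relaxed molecules of the two sides at PBE0-D3(BJ)/def2-TZVP//B3LYP-D3(BJ)/def2-SVP in the gas phase.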